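`C/[CH:5]=[N+:4](/C)[O-:7].C/[N:3]=[CH:9]/CC(F)F`

Three of the reacting atoms, C5, N4 and N3, each carry a methyl group, and C9 carries a difluoroethyl chain, in the reaction as drawn: `C/[CH:5]=[N+:4](/C)[O-:7].C/[N:3]=[CH:9]/CC(F)F>>C[C@@H:5]1[N:4](C)[O:7][C@H:9](CC(F)F)[N:3]1C`. As drawn, from left to right, this step is a 1,3-dipolar cycloaddition of a nitrone to an imine. In the nitrone, C5 bears one hydrogen and its methyl group and is double-bonded to N4. N4 carries the formal positive charge, its own methyl group and O7, and O7 carries the formal negative charge and has no other neighbour. In the imine, N3 bears a methyl group and is double-bonded to C9. C9 bears one hydrogen and the chain of two carbons: a methylene carbon joined to C9, then a carbon at the end of the chain with two fluorine atoms and one hydrogen. The fluorine atoms thus stand outside the set of reacting atoms, on the carbon at the end of that chain. Two bonds form between the molecules: C5-N3 joins the nitrone carbon to the imine nitrogen, and O7-C9 joins the nitrone oxygen to the imine carbon. C5-N4 drops to a single bond, and N3-C9 drops to a single bond. N4-O7 is drawn as a single bond on both sides of the arrow. At the saddle point the reacting atoms form a ring of five atoms, and the transition state is endo. The product holds a new five-membered ring, closed by the bonds C5-N3 and O7-C9 and free of formal charges; N3 and N4 bear their methyl groups, and C5 and C9 are stereocentres, each with its hydrogen and its carbon substituent.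

Both barriers are electronic energies in the gas phase, counted from the separated molecules, on geometries from B3LYP-D3(BJ)/def2-SVP. This step's barrier is 6.2 kcal/mol at B3LYP-D3(BJ)/def2-SVP and 13.0 kcal/mol at B3LYP-D3(BJ)/def2-TZVP: it moves by +6.8 kcal/mol. Its class, 56 steps computed alike, has a median of +5.1 kcal/mol for that change, with eight of ten from +4.1 kcal/mol to +6.5 kcal/mol: this step lies over the upper end of that span. For a next step of this class computed alike: add the class's median to the barrier at B3LYP-D3(BJ)/def2-SVP and allow for 1.4 kcal/mol: in eight of ten or more of these steps the sum lay that near the barrier at B3LYP-D3(BJ)/def2-TZVP. On this step itself 6.2 kcal/mol with the median added gives 11.3 kcal/mol, 1.7 kcal/mol from the 13.0 kcal/mol at B3LYP-D3(BJ)/def2-TZVP: outside that allowance; with nothing added the two barriers lie 6.8 kcal/mol apart; this step is one of the 56 steps counted.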